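For the reaction `CN(C)C(=O)[CH:6]=[N+:5]=[N-:4].COC(=O)[C:2]#[C:9]C(F)(F)F>>COC(=O)[C:2]1=[C:9](C(F)(F)F)[C@H:6](C(=O)N(C)C)[N:5]=[N:4]1`, which bonds change in this step and how high is its barrier?

Two bonds have to be made: C6-C9 forms and N4-C2 forms. None has to be broken outright. C6-N5 drops to a single bond, and C9-C2 drops to a double bond. N5-N4 is drawn as a double bond on both sides of the arrow.

The left reactant is a diazo compound. C6 carries one hydrogen and the dimethylamide group and is joined to the chain of N5 and N4, with a formal positive charge on N5 and a formal negative charge on N4. The right reactant is an alkyne with two different ends: C2 carries the methyl ester group, and C9 carries the trifluoromethyl group.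

The chain C6, N5, N4 has two ends, C6 and N4, and the triple bond offers two carbons, C2 and C9. Each end of the chain meets one of these carbons. Two orientations exist for that meeting. The one drawn joins C6, the carbon with the amide group, to C9, the carbon with the trifluoromethyl group, and it joins N4 to C2, the carbon with the ester group.

Counting neighbours gives the same account: C6 goes from three to four, N4 from one to two, and C2 and C9 each from two to three, while N5 keeps two. The product is a ring of five atoms, in the drawn order C2, C9, C6, N5, N4, with neither nitrogen bearing a formal charge.

The step passes through a single transition state, where the reacting atoms C6, N5, N4, C2 and C9 form a ring of five atoms. How high is the barrier to reach it?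

No structure was relaxed in a solvent: each number there rests on single points at the gas-phase geometries and is set against the gas phase; energies are electronic, at B3LYP-D3(BJ)/def2-SVP, the barrier counted from the complex of the two partners; 0.5 kcal/mol or less counts as about the same.

The calculation finds for this step a barrier of 11.1 kcal/mol in the gas phase.

For acetonitrile, the conductor-like model lowers the barrier by 0.9 kcal/mol; SMD lowers it by 0.6 kcal/mol.

For toluene, the conductor-like model lowers the barrier by 0.5 kcal/mol; SMD leaves it unchanged to the tenth of a kcal/mol: both count as about the same as in the gas phase.

Between the two solvents in the conductor-like model the barrier differs by 0.4 kcal/mol, which counts as about the same.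

As drawn, C6 keeps its hydrogen and its dimethylamide group on both sides of the arrow.

The charges are IAO charges.

The labelled atoms are C6, N5 and N4 of the diazo group and C2 and C9 of the triple bond; at them C6-C9 forms, N4-C2 forms, C6-N5 drops to a single bond and C9-C2 drops to a double bond.

The labelled atoms bear 0.12 e less charge, whatever its sign, at the transition state than at the reactant end of the path.

Take 100 steps computed alike whose labelled atoms bear over 0.10 e less charge, signs aside, at the transition state: acetonitrile in the conductor-like model lowers the barrier in 31 of them, leaves it about the same in 38 and raises it in 31; this step is among the 31 with the lower barrier; in SMD acetonitrile lowers this step's barrier.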